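Seeing `N#CN=C(N)N` drawn next to two copies of `N#CN`, the forecaster thought at once of a fragmentation run through a small ring of reacting atoms. For my own later use, the bookkeeping read off the drawn structures comes now. The labelled step is `N#[C:8][N:6]=[C:1](N)[NH2:4]>>N[C:1]#[N:6].N#[C:8][NH2:4]`. In the reactant N6 sits between C8 of the cyano group and the central carbon C1, and C1 also carries the amino nitrogen N4 plus a second amino group that takes no part. In the products N4 is bonded to C8 in one molecule, and C1 and N6 share a triple bond in the other. N4-C8 forms. N6-C8 breaks. C1-N4 breaks. The reacting atoms C1, N4, C8 and N6 make up a ring of four atoms at the transition state.

Now the reasoning behind the guesses. The forecaster reasoned that a four-membered cyclic arrangement should be costly, since the amino nitrogen would have to bridge two carbons that it pictured as lying apart in the reactant. It reasoned further that the amino groups could support positive character on the carbons, and that N6 could carry negative charge as its bond to C8 loosens. To the forecaster this should bring the barrier somewhat below the cost of a plain four-centre exchange. The forecaster judged the products to lie above the reactant, since one conjugated molecule would be split into two small ones. From that the forecaster inferred that the transition state should be late and should look like the products. Both breaking bonds were expected to be stretched beyond ordinary single bonds, and C1-N4 was guessed to be the more stretched of the two.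

The energies are electronic energies at B3LYP-D3/TZVP in the gas phase, each side as the set optimised it, each molecule on its own: the energies and the saddle point come from the RGD1 data set, which assigned the saddle point to this reaction with a trained classifier and reports no path followed from it at a DFT level. Ours are the bond orders (Wiberg, IAO basis) and the IAO charges, at B3LYP-D3(BJ)/def2-SVP on the set's geometries.

Geometry comes ahead of the energies in these notes. The optimised saddle point has N6-C8 measuring 1.86 Å at the transition state. On that distance, the forecast of 1.75 Å for N6-C8 is 0.11 Å shorter than the calculated value and counts as a hit. The other breaking bond appears as C1-N4 measuring 1.67 Å. The forecast of 1.95 Å for C1-N4 is 0.28 Å longer than the calculated value. Setting the two breaking bonds side by side, N6-C8 at the transition state, 1.86 Å, is longer than C1-N4, 1.67 Å. The guess that C1-N4 would be the more stretched of the two does not hold. The new bond shows up as N4-C8 measuring 1.49 Å at the transition state.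

Next the bond orders, which tell what share of its change each bond has made in this one picture. For the breaking pair, the bond order of N6-C8 at the transition state, 0.44, is smaller than that of C1-N4, 0.63. In shares: N4-C8 has made 71% of its change in bond order at the transition state, N6-C8 has made 64% of its change in bond order, and C1-N4 has made 47% of its change in bond order. The fourth bond of the ring is found as C1-N6 with a bond order of 2.06. Pooled over the ring, on average the three forming and breaking bonds stand at 61% of their change in bond order. Concerning the position of the saddle point, the blind forecast that the transition state would be late holds: the saddle point is late.

Energies go at the bottom of the page. Between the two sides the calculation gives a reaction energy that comes to 29.8 kcal/mol. For the way back there is a reverse barrier above the separate products that comes to 62.5 kcal/mol. The forward climb comes out as a 92.3 kcal/mol barrier above the reactant. The blind forecast of 52.0 kcal/mol for the barrier lies 40.3 kcal/mol under the calculated value.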